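Across `CC(C)=[N+:2]([O-:8])[CH2:3]C>>CC(C)=[N:2][O:8][CH2:3]C` the bond to be made is C3-O8 and the bond to be broken is C3-N2. Sorted by what happens to the bonds, this step stands with steps that start from one molecule, from a public data set, recomputed at one level, in which likewise a carbon-oxygen bond forms and a carbon-nitrogen bond breaks. The class takes in which changing bonds share an atom and leaves out all else in a structure; in size the members go up to 10 non-hydrogen atoms. The reactant is a nitrone, a neutral molecule drawn with two formal charges. N2 carries the positive charge and has three bonded partners: an unlabelled carbon, joined to it by a double bond and bearing two methyl groups; O8, joined by a single bond; and C3, also joined by a single bond. O8 carries the negative charge and has N2 as its sole bonded partner. C3 is the methylene carbon of an ethyl group, and beyond N2 it bears two hydrogens and a methyl group. The ethyl group is the unit that changes its point of attachment, from N2 to O8, and C3 is the atom shared by the two bonds that change. The product is an oxime ether, and C3-O8 is its new bond. O8 now bears C3 and N2 and no formal charge, N2 has lost its formal charge and its bond to C3, and C3 bears O8 in place of N2. Measured from the minimum at the reactant end of the path, the two barriers share one level, B3LYP-D3(BJ)/def2-SVP in the gas phase, which also gave geometries and harmonic frequencies; in this class one molecule passes through the saddle point. No vibration is ever at rest; what all of them keep at absolute zero is the zero-point energy, and its change enters the barrier. For this step the calculation gives 68.9 kcal/mol in electronic energy and 66.2 kcal/mol with zero-point energy: its correction is -2.7 kcal/mol. 137 steps of the class are counted: their median correction is -2.1 kcal/mol, and four of five run from -2.7 kcal/mol to -0.9 kcal/mol; this step's correction lies at the lower end of that range. For a further step of the class: its electronic barrier less 2.1 kcal/mol, margin 1.2 kcal/mol: enough in at least four of five counted steps. For this step the median correction gives 66.8 kcal/mol, the computed barrier 66.2 kcal/mol: a gap of 0.6 kcal/mol, inside the margin.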